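Notes to self, starting from the drawn partners. In `Cl[C:8](=[CH2:6])[CH:4]=[O:3]` the chlorine sits on C8, between the methylene end C6 and the aldehyde carbon C4, which carries O3. In `C/[CH:9]=[CH:2]/Sc1ccccc1` C9 carries the methyl group and C2 carries the phenylthio sulfur.

Whole step as drawn: `Cl[C:8](=[CH2:6])[CH:4]=[O:3].C/[CH:9]=[CH:2]/Sc1ccccc1>>C[C@@H:9]1[CH2:6][C:8](Cl)=[CH:4][O:3][C@H:2]1Sc1ccccc1`. Two bonds form, C6-C9 and O3-C2, and the product ring has six atoms. C8-C4 rises to a double bond. C6-C8 drops to a single bond, C4-O3 drops to a single bond, and C9-C2 drops to a single bond.

As drawn, from left to right, this step is a hetero-Diels-Alder reaction of a heterodiene with an alkene.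

The group on the alkene carbon without the donor sits under the heterodiene's two inner atoms, and the donor group on the alkene points away from them.

The forecaster reasoned that the carbonyl and the chlorine would drain electrons from the heterodiene and that the sulfur would feed them into the alkene. The forecaster expected a fairly easy step with a barrier below that of a simple hydrocarbon case. For the energy of reaction, the forecaster reasoned that two pi bonds would be traded for two sigma bonds, with a carbonyl among those lost. It reasoned that lost conjugation in the aldehyde should trim the gain and that the enol ether conjugation in the product should give part of it back. The forecaster concluded that the reaction should be less exothermic than an all-carbon case.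

Time for numbers. Here the level is ωB97M-V/def2-TZVP//B3LYP-D3(BJ)/def2-SVP in the gas phase, energies are told in electronic energy and a barrier is measured from the separated molecules, save where something else is named. This step's numbers are for its endo transition state. Endo and exo go by the alkene's methyl group here, and not by its thioether group. The calculation yields a barrier that comes to 18.4 kcal/mol above the separated molecules, in electronic energy at ωB97M-V/def2-TZVP//B3LYP-D3(BJ)/def2-SVP in the gas phase. On the height of the saddle point, the blind forecast of 18.0 kcal/mol for the barrier in electronic energy above the separated molecules at ωB97M-V/def2-TZVP//B3LYP-D3(BJ)/def2-SVP in the gas phase proved 0.4 kcal/mol too low, which counts as a hit.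

Now the kinds of energy, one at a time. With zero-point energy included, the saddle point has a barrier that comes to 20.3 kcal/mol above the separated molecules, in electronic energy with zero-point energy at ωB97M-V/def2-TZVP//B3LYP-D3(BJ)/def2-SVP in the gas phase. Enthalpy comes next, with a barrier that comes to 19.6 kcal/mol above the separated molecules, in enthalpy at ωB97M-V/def2-TZVP//B3LYP-D3(BJ)/def2-SVP in the gas phase. The harmonic free energy brings a barrier that comes to 34.1 kcal/mol above the separated molecules, in free energy (harmonic, 1 atm) at ωB97M-V/def2-TZVP//B3LYP-D3(BJ)/def2-SVP in the gas phase. The low-mode treatment brings a barrier that comes to 34.7 kcal/mol above the separated molecules, in free energy (low modes after Grimme, 1 atm) at ωB97M-V/def2-TZVP//B3LYP-D3(BJ)/def2-SVP in the gas phase.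

The standard state of a free energy of dissolved molecules is the fixed reference concentration at which each species is counted. On the molar state, the harmonic treatment has a barrier that comes to 32.2 kcal/mol above the separated molecules, in free energy (harmonic, 1 M) at ωB97M-V/def2-TZVP//B3LYP-D3(BJ)/def2-SVP in the gas phase. The low-mode treatment on that state has a barrier that comes to 32.8 kcal/mol above the separated molecules, in free energy (low modes after Grimme, 1 M) at ωB97M-V/def2-TZVP//B3LYP-D3(BJ)/def2-SVP in the gas phase.

Next, hold the geometries and swap the method. Keeping the structures of the saddle point and of the minima on both sides as B3LYP-D3(BJ)/def2-SVP gave them, the barrier in electronic energy above the separated molecules in the gas phase is 9.0 kcal/mol at B3LYP-D3(BJ)/def2-SVP, 13.2 kcal/mol at B3LYP-D3(BJ)/def2-TZVP, 14.3 kcal/mol at M06-2X/6-31G(d), 14.5 kcal/mol at ωB97X-D/def2-SVP and 18.4 kcal/mol at ωB97M-V/def2-TZVP. Same functional, new basis: with B3LYP-D3(BJ)/def2-SVP as the reference, B3LYP-D3(BJ)/def2-TZVP//B3LYP-D3(BJ)/def2-SVP gives a barrier, counted from the separated molecules, that is 4.2 kcal/mol higher, in electronic energy in the gas phase. One change of functional and basis: with B3LYP-D3(BJ)/def2-SVP as the reference, M06-2X/6-31G(d)//B3LYP-D3(BJ)/def2-SVP gives a barrier, counted from the separated molecules, that is 5.3 kcal/mol higher, in electronic energy in the gas phase. A change of functional alone: with B3LYP-D3(BJ)/def2-SVP as the reference, ωB97X-D/def2-SVP//B3LYP-D3(BJ)/def2-SVP gives a barrier, counted from the separated molecules, that is 5.5 kcal/mol higher, in electronic energy in the gas phase.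

Continuum media come last. Taking the first solvent, the barrier, counted from the separated molecules, rises by 1.1 kcal/mol on the way from the gas phase into a conductor-like polarizable continuum model of acetonitrile, at B3LYP-D3(BJ)/def2-SVP, in electronic energy. Alongside it, the barrier, counted from the separated molecules, rises by 1.2 kcal/mol on the way from the gas phase into the SMD (solvation model based on density) continuum model of acetonitrile, at B3LYP-D3(BJ)/def2-SVP, in electronic energy. Switching solvent, the barrier, counted from the separated molecules, moves by 0.7 kcal/mol on the way from the gas phase into a conductor-like polarizable continuum model of toluene, at B3LYP-D3(BJ)/def2-SVP, in electronic energy: the two values count as about the same. Back to the other model there: the barrier, counted from the separated molecules, rises by 1.2 kcal/mol on the way from the gas phase into the SMD (solvation model based on density) continuum model of toluene, at B3LYP-D3(BJ)/def2-SVP, in electronic energy.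

Now where the step leads. The step shows a reaction energy that comes to -26.1 kcal/mol between the minima at the two ends of the path, in electronic energy at ωB97M-V/def2-TZVP//B3LYP-D3(BJ)/def2-SVP in the gas phase. The same path has a reaction energy that comes to -22.3 kcal/mol between the minima at the two ends of the path, in electronic energy at B3LYP-D3(BJ)/def2-SVP in the gas phase. The two sides yield a reaction energy that comes to -32.3 kcal/mol between the separate, relaxed molecules of the two sides, in electronic energy at ωB97M-V/def2-TZVP//B3LYP-D3(BJ)/def2-SVP in the gas phase. The blind forecast of -21.0 kcal/mol for the reaction energy in electronic energy between the separate, relaxed molecules of the two sides at ωB97M-V/def2-TZVP//B3LYP-D3(BJ)/def2-SVP in the gas phase proved 11.3 kcal/mol too high.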